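Notes to self, bonds first, read off `c1cc(c(c(Cl)c1)Cl)S(Nc1nc[n:2]c2n(C)nc(c21)OC)(=O)=O.C(=C)[CH2:8][Br:3]>>n1(C)c2c(c(n1)OC)c(nc[n+:2]2[CH2:8]C=C)NS(c1c(Cl)c(Cl)ccc1)(=O)=O.[Br-:3]`: N2-C8 forms and C8-Br3 breaks. In kind, the step is a displacement of halide from an alkyl halide by a pyridine-type nitrogen.

N2 is a ring nitrogen of the six-membered ring of the substrate, and that ring is fused to a five-membered ring bearing a methoxy group and a methyl group. The sulfonamide arm with its dichlorophenyl ring stands on another carbon of the six-membered ring, and none of its bonds changes in the drawing. C8 is the methylene carbon of the allyl bromide, between the vinyl group and Br3. In the product N2 carries the allyl group and a formal positive charge, and Br3 stands alone as bromide. Both reactants are uncharged; the products are a cation and an anion.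

How high is the saddle point between these two sides? In which kind of energy, and counted from what? One saddle point, several correct numbers, and I want them kept apart.

For the numbers below, numbers mean gas-phase electronic energy, counted from the separate molecules, if nothing else is said. The origin of both energies and geometries is the neural network potential OrbMol v2. The saddle point carries a barrier of 32.5 kcal/mol, in electronic energy, above the isolated molecules. The path was followed from a single initial conformer.

Now change the kind of energy and keep the saddle point. Low modes after Grimme: each vibration's entropy is placed between that of a harmonic oscillator and that of a free rotor, the softer the vibration the closer to the rotor, while zero-point energy and enthalpy stay harmonic. On the scale of free energy (low modes treated after Grimme, 298 K, 1 atm), the barrier counted from the isolated molecules lies 14.7 kcal/mol higher than in electronic energy. The figure to write down is a barrier of 47.2 kcal/mol, in free energy, above the separated molecules.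

Next setting: what sits at zero? For two partners there are two candidates, the two molecules apart, or the minimum they form with each other. Counting from the two partners' complex instead of the separated molecules adds 7.9 kcal/mol to the electronic barrier. Written that way, the saddle point carries a barrier of 40.4 kcal/mol, in electronic energy, above the complex of the two partners. Beside it goes a barrier of 41.4 kcal/mol, in free energy, above the complex of both partners. The potential mimics ωB97M-V with def2-TZVPD.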